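Start with the groups on the reacting atoms in this drawing: `c1cncc([C:2]([CH:3]=[C:10]=[O:4])=[O:9])c1.C[CH:1]=[O:6]>>C[C@H:1]1[O:9][C:2](c2cccnc2)=[CH:3][C:10](=[O:4])[O:6]1`. As drawn, from left to right, this step is a [4+2] cycloaddition of an alpha-oxoketene with a carbonyl compound to a 1,3-dioxin-4-one.

The left-hand partner, `c1cncc([C:2]([CH:3]=[C:10]=[O:4])=[O:9])c1`, carries a pyridine ring on the ketone carbon C2, and O9 is the oxygen of that ketone. Next to C2 stands C3, which bears one hydrogen and is double-bonded to C10, the ketene carbon, and C10 is double-bonded to O4. The other partner, `C[CH:1]=[O:6]`, is acetaldehyde: its carbonyl carbon C1 bears a methyl group and one hydrogen, and O6 is its oxygen.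

The product, `C[C@H:1]1[O:9][C:2](c2cccnc2)=[CH:3][C:10](=[O:4])[O:6]1`, is a single molecule with one new six-membered ring, and that ring holds two oxygens. Two bonds are new: O9-C1 forms between the ketone oxygen and the aldehyde carbon, and C10-O6 forms between the ketene carbon and the aldehyde oxygen. No atom leaves, and no link between two atoms is gone outright. C1-O6 drops to a single bond, O9-C2 drops to a single bond and C3-C10 drops to a single bond, while C2-C3 rises to a double bond. In the product, C1 bears the methyl group, its hydrogen and two ring oxygens, and it is drawn as a stereocentre with one defined configuration.

By reaction energy is meant the difference between the separate, relaxed molecules of the two sides; only the level of the energy changes: the geometries are those of B3LYP-D3(BJ)/def2-SVP; the energies are electronic, in the gas phase. From M06-2X/def2-TZVP to ωB97M-V/def2-TZVP this step's reaction energy goes from -34.6 kcal/mol to -32.3 kcal/mol: a shift of +2.3 kcal/mol. Within the class, over 473 counted steps, shifts run from +1.2 kcal/mol to +2.5 kcal/mol in eight cases of ten, with a median of +1.9 kcal/mol; this step is among those counted and lies inside that span. As to a further step of the class, the class's rule gives its reaction energy at ωB97M-V/def2-TZVP as the one at M06-2X/def2-TZVP plus 1.9 kcal/mol, usually to within 0.7 kcal/mol, that span's farthest reach from its median; the margin is on the shift between the two levels alone, not on how accurate either level is. For this step the rule yields -34.6 kcal/mol plus 1.9 kcal/mol, that is -32.7 kcal/mol, where ωB97M-V/def2-TZVP gives -32.3 kcal/mol; the difference, 0.4 kcal/mol, is inside the margin.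

How often such an estimate holds was counted on some computed cases of the class; for further cases it may hold less often.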